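Let me start with what is drawn. `[O-:7][N+:5]#[C:8]Br` is a short chain with bromine at one end: C8 carries the bromine, C8 is joined to N5, and N5 is joined to O7. N5 bears the formal plus charge and O7 the formal minus charge. O7 carries no further group. `[CH2:3]=[C:2](C)CC` has its double bond between C2 and C3. C2 carries a methyl group and an ethyl group. C3 is a bare methylene end. So each partner offers two reacting ends, and I count two ways to pair them.

I take the substituted carbon at carbon path. There C8-C2 forms and O7-C3 forms, giving `CC[C@:2]1(C)[CH2:3][O:7][N:5]=[C:8]1Br`. The substituted carbon at oxygen path pairs the ends the other way. There C8-C3 forms and O7-C2 forms, giving `CC[C@@:2]1(C)[CH2:3][C:8](Br)=[N:5][O:7]1`. Both products hold a five-membered ring of C2, C3, C8, N5 and O7. In both, C2-C3 drops to a single bond and C8-N5 drops from a triple to a double bond. The atoms are the same and the pairing differs: C2 ends up bonded to C8 in one product and to O7 in the other.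

What would one expect from these structures alone? The forecaster reasoned that the two alkyl groups on C2 would push electron density onto C3. It reasoned that C8 would be the electrophilic end and O7 the nucleophilic end. The forecaster expected that the best orbital match would put C8 on C3 and O7 on C2. The forecaster argued that the bromine-bearing C8 would tolerate the two alkyl groups of C2 poorly. It thought that the bare oxygen end would tolerate them well. The forecaster expected that the substituted carbon at oxygen path would have the lower barrier, and it guessed the size of the gap.

Energies are given in electronic energy at ωB97M-V/def2-TZVP//B3LYP-D3(BJ)/def2-SVP in the gas phase, unless something else is named, and a barrier is counted from the separated molecules. On the order of the two barriers, the blind forecast that the substituted carbon at oxygen path would have the lower barrier holds: the barrier in electronic energy above the separated molecules at ωB97M-V/def2-TZVP//B3LYP-D3(BJ)/def2-SVP in the gas phase on the substituted carbon at carbon path, 13.0 kcal/mol, is higher than that on the substituted carbon at oxygen path, 9.9 kcal/mol. The blind forecast of 4.0 kcal/mol for the gap by which the substituted carbon at oxygen path would lie below the other, both barriers taken in electronic energy above the separated molecules at ωB97M-V/def2-TZVP//B3LYP-D3(BJ)/def2-SVP in the gas phase, came out 0.9 kcal/mol too large, which counts as a hit.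

I fix the verdict before going on. The substituted carbon at oxygen path is favoured over the substituted carbon at carbon path, of the paths computed. In the calculation, the barrier in electronic energy above the separated molecules at ωB97M-V/def2-TZVP//B3LYP-D3(BJ)/def2-SVP in the gas phase of the substituted carbon at oxygen path lies 3.1 kcal/mol below that of the substituted carbon at carbon path.

Now I go to the saddle points themselves. The bond orders are of Wiberg's kind, in the IAO basis and the charges are IAO charges, at B3LYP-D3(BJ)/def2-SVP. The transition state is early in both paths. How do the two transition states compare in progress? The two paths are about the same in the mean share of their change in bond order that the two forming bonds have made and the charge on C8, all at the transition state.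

So I look for what differs. The synchronicity is my next question. The synchronicity at the transition state of the substituted carbon at carbon path, 0.94, is larger than that at the transition state of the substituted carbon at oxygen path, 0.82.

I turn to O7. The charge on O7 at the transition state of the substituted carbon at carbon path, -0.29 e, is more positive than that at the transition state of the substituted carbon at oxygen path, -0.33 e.

C2 and C3 come next. On the substituted carbon at carbon path I find C2 with a charge of 0.03 e at the transition state of the substituted carbon at carbon path, beside C3 with a charge of -0.26 e. On the substituted carbon at oxygen path I find C2 with a charge of 0.07 e at the transition state of the substituted carbon at oxygen path, beside C3 with a charge of -0.32 e.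

Now the products. The reaction energy in electronic energy between the separate, relaxed molecules of the two sides at ωB97M-V/def2-TZVP//B3LYP-D3(BJ)/def2-SVP in the gas phase on the substituted carbon at carbon path, -57.4 kcal/mol, is higher than that on the substituted carbon at oxygen path, -61.4 kcal/mol.

One more pair of barriers remains for me to set down. The barrier in electronic energy above the separated molecules at B3LYP-D3(BJ)/def2-SVP in the gas phase on the substituted carbon at oxygen path, 4.9 kcal/mol, is lower than that on the substituted carbon at carbon path, 7.7 kcal/mol.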